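Start with what the forecaster could see, and what it could not. It had the two drawn structures, the list of bonds that change, the level of theory and the medium. It had no energy, no length and no bond order from the calculation. You are in the same position for the next few minutes, so look at the drawings with me.

The reactant is `C(C[CH:1]=[O:2])O[CH3:7]`, an open chain with an aldehyde at one end and a methyl ether at the other. The product is `C1C[C@@H:1]([OH:2])[CH2:7]O1`, a ring of five atoms that carries a hydroxyl group. What has to happen in between? C7-C1 forms, and that closes the ring. O2-H7 forms, and that makes the hydroxyl group. C7-H7 breaks. C1-O2 drops to a single bond. The reacting atoms are C1, O2, H7 and C7, and at the transition state they make up a ring of four atoms.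

How did the forecaster get from there to a barrier? The forecaster reasoned that a four-centre exchange of this kind should be electronically disfavoured. It reasoned that the geometry could not serve both new bonds well at once. The forecaster thought that the ether oxygen next to C7 would help somewhat as the hydrogen leaves. It expected the release of energy on the way to the alcohol to be of small use to the transition state. Without a catalyst, the climb should therefore be very large, in the forecaster's view.

And the hydrogen? The forecaster pictured H7 roughly midway between C7 and O2, and it expected H7 to lie somewhat closer to the oxygen. It argued that the bond from C7 to the hydrogen would have to stretch substantially before the two carbons could join. The forecaster judged that the transition state should be central along the path.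

Now to the computed geometry, bond by bond. Take the hydrogen that is leaving carbon. In the optimised structures you find C7-H7 at 1.11 Å at the reactant end of the path and then C7-H7 at 1.41 Å at the transition state. On this length, the forecast of 1.45 Å for C7-H7 is 0.04 Å longer than the calculated value and counts as a hit. Where is the same hydrogen with respect to oxygen? The saddle point has O2-H7 at 1.33 Å, and the finished hydroxyl group has O2-H7 at 0.97 Å at the product end of the path. The blind forecast of 1.25 Å for O2-H7 at the transition state is 0.08 Å shorter than the calculated value and counts as a hit. The two carbons complete the four-membered arrangement, with C7-C1 at 2.03 Å against C7-C1 at 1.54 Å at the product end of the path.

Lengths tell you where the atoms are; how far has the bonding itself changed? A word on definitions: the bond orders are of Wiberg's kind, in the IAO basis and the charges are IAO charges, at B3LYP-D3(BJ)/def2-SVP. For the carbon-carbon bond, C7-C1 has covered 42% of the way to its product bond order at the transition state. For the bond to oxygen, O2-H7 has covered 28% of the way to its product bond order, and for the bond that is given up, C7-H7 has covered 72% of the way to its product bond order. Averaged over the set, the three forming and breaking bonds have made 47% of their change in bond order on average. Regarding the place of the saddle point on the path, the blind forecast that the transition state would be central holds: the saddle point is central.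

The charges on the travelling hydrogen and on its destination come next. H7 carries 0.12 e on H7 at the reactant end of the path and 0.37 e on H7 at the transition state. O2 carries -0.38 e on O2 at the reactant end of the path and -0.63 e on O2 at the transition state.

That leaves the energies, and you need the convention for them: the level is ωB97M-V/def2-TZVP//B3LYP-D3(BJ)/def2-SVP in the gas phase and the energies are given in electronic energy, unless something else is named; a barrier is counted from the minimum at the reactant end of the path. Across the whole step the calculation finds a reaction energy of -9.4 kcal/mol in electronic energy between the minima at the two ends of the path at ωB97M-V/def2-TZVP//B3LYP-D3(BJ)/def2-SVP in the gas phase. How high is the climb to the four-membered saddle point? What comes out is a barrier in electronic energy above the minimum at the reactant end of the path at ωB97M-V/def2-TZVP//B3LYP-D3(BJ)/def2-SVP in the gas phase that comes to 77.6 kcal/mol. Set against that number, the blind forecast of 64.0 kcal/mol for the barrier in electronic energy above the minimum at the reactant end of the path at ωB97M-V/def2-TZVP//B3LYP-D3(BJ)/def2-SVP in the gas phase lies 13.6 kcal/mol under the calculated value.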